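The forecaster could see the structures and the bonds that change. It could see no number from the calculation. I start from that same position and read the drawing. The step is `CO[c:1]1[cH:7][cH:5]o[cH:3]1.Clc1ccccc1[CH:8]=[O:6]>>CO[C:1]1=[CH:7][C@@H:5]2O[C@H:3]1[O:6][C@@H:8]2c1ccccc1Cl`.

As drawn, from left to right, this step is a hetero-Diels-Alder reaction of a diene with a heterodienophile.

Partner A is `CO[c:1]1[cH:7][cH:5]o[cH:3]1`, which bears C1, C3, C5 and C7, and partner B is `[O:6]=[CH:8]c1ccccc1Cl`, which bears O6 and C8.

I map the atoms. Partner A is a five-membered ring. Its ring oxygen stands between C3 and C5. C1 carries the methoxy group and is bonded to C3 and C7. In partner B, C8 carries the chlorophenyl ring and is doubly bonded to O6. Two bonds form: C5-C8 and C3-O6. C8-O6 drops to a single bond. C7-C1 rises to a double bond. C5-C7 and C1-C3 drop to single bonds. The ring oxygen stays on C3 and C5, so it ends as a bridge. C3 ends with two oxygens on it. That map is settled.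

Now I retell the forecast. The forecaster reasoned that the methoxy group would activate C3 most strongly. It thought that C3 would by itself reach for the carbonyl carbon. The forecaster argued that C5, the less activated end, would have to carry the pairing with C8. The forecaster expected three costs in the barrier: this mismatch, the lost stabilization of the furan ring and a poor carbonyl partner. The forecaster reasoned that C8 would accept electrons from C5, so C5-C8 should be the more advanced bond. It expected C3-O6 to stay longer at the transition state. The forecaster judged that the transition state would be central.

I turn to the calculation. Here the level is ωB97M-V/def2-TZVP//B3LYP-D3(BJ)/def2-SVP in the gas phase, energies are told in electronic energy and a barrier is measured from the separated molecules, save where something else is named. The path has a single stage. What do the two partners pay at the saddle point? The 29.9 kcal/mol of electronic energy to distort partner A, the 19.2 kcal/mol of electronic energy to distort partner B and the electronic interaction energy of -28.1 kcal/mol between them add up to the barrier of 21.0 kcal/mol in electronic energy above the separated molecules at B3LYP-D3(BJ)/def2-SVP in the gas phase.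

Now the height itself. The calculation gives a 22.0 kcal/mol barrier above the separated molecules, in electronic energy at ωB97M-V/def2-TZVP//B3LYP-D3(BJ)/def2-SVP in the gas phase. The blind forecast of 27.0 kcal/mol for the barrier in electronic energy above the separated molecules at ωB97M-V/def2-TZVP//B3LYP-D3(BJ)/def2-SVP in the gas phase proved 5.0 kcal/mol too high.

Over the whole step I get a -4.9 kcal/mol reaction energy between the separate, relaxed molecules of the two sides, in electronic energy at ωB97M-V/def2-TZVP//B3LYP-D3(BJ)/def2-SVP in the gas phase.

Next, the geometry of the saddle point. The carbon-carbon contact comes first on my list. The optimised structure has C5-C8 measuring 1.88 Å at the transition state. The forecast of 2.05 Å for C5-C8 proved 0.17 Å too long.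

Now the carbon-oxygen contact. Here I find C3-O6 measuring 1.97 Å. The forecast of 2.25 Å for C3-O6 proved 0.28 Å too long.

The path ends with C5-C8 measuring 1.58 Å at the product end of the path and C3-O6 measuring 1.45 Å.

I need one convention before going on. Charges are IAO charges and bond orders are Wiberg bond orders in the IAO basis, at B3LYP-D3(BJ)/def2-SVP.

How far have the new bonds come? At the saddle point I read C5-C8 with a bond order of 0.58 at the transition state and C3-O6 with a bond order of 0.40. The bonds of the old framework stand at C7-C1 with a bond order of 1.52, C5-C7 with a bond order of 1.19 and C1-C3 with a bond order of 1.17. The carbonyl bond shows C8-O6 with a bond order of 1.31. Between the partners, partner A has given up 0.33 e of charge at the transition state, and partner B has taken up 0.33 e of charge at the transition state.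

One last question: where on the path does this point stand? The two forming bonds have made 53% of their change in bond order on average at the transition state. The computed structure has a synchronicity of 0.82 at the transition state. The blind forecast that the transition state would be central holds: this is a central transition state.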